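`CC(C)/[CH:6]=[S+:9]/[O-:3].C1CC1[CH:7]=[CH2:1]`

Same in both reactions: the partner `CC(C)/[CH:6]=[S+:9]/[O-:3]`, with an isopropyl group on C6, C6 double-bonded to the cationic S9, and the anionic O3 on S9. Same too: an alkene with C7 double-bonded to a terminal methylene carbon, C1. The reaction as drawn for the cyclopropyl member is `CC(C)/[CH:6]=[S+:9]/[O-:3].C1CC1[CH:7]=[CH2:1]>>CC(C)[C@@H:6]1[S:9][O:3][CH2:1][C@H:7]1C1CC1`. C6-C7 and O3-C1 form, so a ring of five atoms closes: C6, S9, O3, C1, C7. C6-S9 drops to a single bond, and C7-C1 drops to a single bond.

The one change is the group on C7: cyclopropyl in `C1CC1[CH:7]=[CH2:1]`, 3-thienyl in `c1cc([CH:7]=[CH2:1])cs1`. It sits directly on C7, an atom that gains a bond, and right next to C1, the other atom that gains one.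

Questions for later me. How high is the barrier with each group? At the transition state, how far has C6-C7 come, the new bond at the carbon carrying the group? How far has O3-C1 come, at the methylene end? What charges sit on the reacting atoms? Where does the step end?

Barriers next. What follows is electronic energy at ωB97M-V/def2-TZVP on geometries from B3LYP-D3(BJ)/def2-SVP in the gas phase wherever nothing else is named, with each barrier counted from the separated molecules. From the cyclopropyl member to the 3-thienyl member the barrier in electronic energy above the separated molecules at ωB97M-V/def2-TZVP//B3LYP-D3(BJ)/def2-SVP in the gas phase goes down by 3.5 kcal/mol, from 23.4 kcal/mol to 19.9 kcal/mol.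

Now each member's transition state. The shape for each: exo, with the reacting atoms in a ring of five. On its place along the path, the transition state is early in both members. Before any talk of bonds and charges: the bond orders are of Wiberg's kind, in the IAO basis and the charges are IAO charges, at B3LYP-D3(BJ)/def2-SVP.

The group stands on C7. The bond to look at next is C6-C7, then O3-C1. Inside the cyclopropyl member, how do these two stand against each other? C6-C7 and O3-C1 are about equally far along at the transition state of the cyclopropyl member. Setting the cyclopropyl and 3-thienyl members side by side, the two members are about the same in the share of its change in bond order that C6-C7 has made, the share of its change in bond order that O3-C1 has made, the charge on C6, the charge on O3, the charge on C7 and the charge on C1, all at the transition state.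

Now the end of the step: the ring `CC(C)[C@@H]1SOC[C@H]1C1CC1` for the cyclopropyl member and the ring `CC(C)[C@@H]1SOC[C@H]1c1ccsc1` for the 3-thienyl member. The reaction energy in electronic energy between the separate, relaxed molecules of the two sides at ωB97M-V/def2-TZVP//B3LYP-D3(BJ)/def2-SVP in the gas phase for the 3-thienyl member, -33.8 kcal/mol, is higher than that for the cyclopropyl member, -35.2 kcal/mol.

And the two barriers on the method behind the geometries? The barrier in electronic energy above the separated molecules at B3LYP-D3(BJ)/def2-SVP in the gas phase for the cyclopropyl member, 12.2 kcal/mol, is higher than that for the 3-thienyl member, 8.6 kcal/mol.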